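On the left of the drawing, a cyano group sits on one carbon end of the ylide and an amide group sits on one carbon of the alkene: `C/[N+:8]([CH2-:3])=[CH:9]\C#N.NC(=O)[CH:4]=[CH2:2]>>C[N:8]1[CH2:3][C@H:4](C(N)=O)[CH2:2][C@@H:9]1C#N`. The step drawn here, read from left to right, is a 1,3-dipolar cycloaddition of an azomethine ylide to an alkene.

In the ylide, N8 carries three carbons: a methyl group, the methylene end C3 and the methine carbon C9. N8 bears the formal positive charge and a double bond to C9. C3 bears the formal negative charge and two hydrogens. C9 bears one hydrogen and the cyano group, whose carbon-nitrogen triple bond is drawn unchanged on both sides of the arrow. The alkene partner is acrylamide. Its C4 carries one hydrogen and the amide group, and its C2 is the open methylene end, with two hydrogens and nothing else on it. The amide group is also drawn unchanged on both sides.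

Two bonds form between the partners. C9-C2 forms, joining the cyano-bearing end of the ylide to the methylene end of the alkene. C3-C4 forms, joining the methylene end of the ylide to the amide-bearing alkene carbon. C2-C4 and N8-C9 each drop to a single bond.

The product is a neutral pyrrolidine, a five-membered ring of N8, C3, C4, C2 and C9. N8 is now a ring nitrogen that still bears its methyl group. C4 bears the amide group and C9 the cyano group, and each of these two carbons is now a stereocentre, drawn with a defined configuration.

Both barriers are electronic energies in the gas phase, counted from the complex of the two partners, on geometries from B3LYP-D3(BJ)/def2-SVP. Counted from the separated molecules this step's barrier at B3LYP-D3(BJ)/def2-SVP is negative, -8.5 kcal/mol: the two first bind to a complex 10.6 kcal/mol below them, and the saddle point still lies below where they started; so the barriers here count from that complex. Keep basis-set superposition in mind: with a double-zeta basis, partners that sit close use each other's basis functions, so the complex and the saddle point both come out a few kcal/mol too low relative to the separated molecules. This step's barrier reads 2.1 kcal/mol at B3LYP-D3(BJ)/def2-SVP and 3.1 kcal/mol at B3LYP-D3(BJ)/def2-TZVP, a move by +1.0 kcal/mol. Its class, 308 steps computed alike, has a median of +1.4 kcal/mol for that change, with eight of ten from +0.8 kcal/mol to +1.9 kcal/mol: this step lies inside that span. The barrier at B3LYP-D3(BJ)/def2-SVP with the class's median added came within 0.6 kcal/mol of the barrier at B3LYP-D3(BJ)/def2-TZVP in eight of ten or more of these steps: allow for as much on a next step of the class. This step's own sum, 3.5 kcal/mol, misses its barrier at B3LYP-D3(BJ)/def2-TZVP by 0.4 kcal/mol: within the allowance; without the median added the miss is 1.0 kcal/mol; this step is one of the 308 steps counted.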